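How high is the barrier of the step `COC(=O)C[N+:3](=[CH2:9])[O-:4].CO[CH:1]=[CH2:6]>>COC(=O)C[N:3]1[CH2:9][C@H:1](OC)[CH2:6][O:4]1`, and on what does that number depend?

In the first molecule, the central nitrogen N3 bears the oxygen O4 and the methylene end C9, and it also bears a methylene carbon joined to the methyl ester group. N3 carries a formal positive charge and O4 a formal negative one. C9 has no substituent beyond its two hydrogens. In the second molecule, C1 bears a methoxy group, C6 is a bare methylene end, and a double bond joins the two. Two bonds form, C9-C1 and O4-C6, and the five atoms N3, C9, C1, C6 and O4 make up the ring of the product. C9-N3 drops to a single bond, and so does C1-C6.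

The step drawn here, read from left to right, is a 1,3-dipolar cycloaddition of a nitrone to an alkene.

The forecaster reasoned that both partners were small and that the nitrone carbon carried no substituent. It expected these two features to keep the barrier in electronic energy down. The forecaster judged that the step should be exothermic because two sigma bonds would be gained for the pi bond of the alkene and the pi system of the nitrone.

Unless something else is named, barriers are counted from the separated molecules and given in electronic energy, in the gas phase, at ωB97M-V/def2-TZVP//B3LYP-D3(BJ)/def2-SVP. The calculation gives a 16.6 kcal/mol barrier above the separated molecules, in electronic energy at ωB97M-V/def2-TZVP//B3LYP-D3(BJ)/def2-SVP in the gas phase. The blind forecast of 14.0 kcal/mol for the barrier in electronic energy above the separated molecules at ωB97M-V/def2-TZVP//B3LYP-D3(BJ)/def2-SVP in the gas phase came out 2.6 kcal/mol too low.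

The answer now depends on the kind of energy. Counting the zero-point vibrations leaves the step with a 17.7 kcal/mol barrier above the separated molecules, in electronic energy with zero-point energy at ωB97M-V/def2-TZVP//B3LYP-D3(BJ)/def2-SVP in the gas phase. The thermal term then produces a 17.1 kcal/mol barrier above the separated molecules, in enthalpy at ωB97M-V/def2-TZVP//B3LYP-D3(BJ)/def2-SVP in the gas phase.

The free energy of activation is the difference in free energy between the saddle point and the chosen zero, with enthalpy and entropy terms both included, for a stated temperature and standard state.

For this step the harmonic treatment yields a 30.5 kcal/mol barrier above the separated molecules, in free energy (harmonic, 1 atm) at ωB97M-V/def2-TZVP//B3LYP-D3(BJ)/def2-SVP in the gas phase. The treatment of the low modes after Grimme brings a 31.0 kcal/mol barrier above the separated molecules, in free energy (low modes after Grimme, 1 atm) at ωB97M-V/def2-TZVP//B3LYP-D3(BJ)/def2-SVP in the gas phase. A change of standard state produces a 28.6 kcal/mol barrier above the separated molecules, in free energy (harmonic, 1 M) at ωB97M-V/def2-TZVP//B3LYP-D3(BJ)/def2-SVP in the gas phase. The same change, with the Grimme treatment, leaves a 29.1 kcal/mol barrier above the separated molecules, in free energy (low modes after Grimme, 1 M) at ωB97M-V/def2-TZVP//B3LYP-D3(BJ)/def2-SVP in the gas phase.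

So far the zero has been the separated molecules. The complex of the two partners offers a second starting point, at the reactant end of the path. From that zero the step shows an 18.9 kcal/mol barrier above the complex of the two partners, in electronic energy at ωB97M-V/def2-TZVP//B3LYP-D3(BJ)/def2-SVP in the gas phase. The same zero carries a 22.4 kcal/mol barrier above the complex of the two partners, in free energy (harmonic, 1 atm) at ωB97M-V/def2-TZVP//B3LYP-D3(BJ)/def2-SVP in the gas phase. With the Grimme treatment it carries a 21.3 kcal/mol barrier above the complex of the two partners, in free energy (low modes after Grimme, 1 atm) at ωB97M-V/def2-TZVP//B3LYP-D3(BJ)/def2-SVP in the gas phase. Counted from the complex of the two partners the barrier in electronic energy at B3LYP-D3(BJ)/def2-SVP in the gas phase is 6.3 kcal/mol higher than counted from the separated molecules. The depth of the complex is no sharp number here: in a double-zeta basis close partners borrow each other's basis functions, and that lowers both the complex and the transition state by a few kcal/mol against the separated molecules.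

The path ends in the ring `COC(=O)CN1C[C@H](OC)CO1`.

The step has a reaction energy that comes to -30.6 kcal/mol between the minima at the two ends of the path, in electronic energy at ωB97M-V/def2-TZVP//B3LYP-D3(BJ)/def2-SVP in the gas phase. The path shows a reaction energy that comes to -23.7 kcal/mol between the minima at the two ends of the path, in electronic energy at B3LYP-D3(BJ)/def2-SVP in the gas phase. The reaction has a reaction energy that comes to -32.9 kcal/mol between the separate, relaxed molecules of the two sides, in electronic energy at ωB97M-V/def2-TZVP//B3LYP-D3(BJ)/def2-SVP in the gas phase. The blind forecast of -33.0 kcal/mol for the reaction energy in electronic energy between the separate, relaxed molecules of the two sides at ωB97M-V/def2-TZVP//B3LYP-D3(BJ)/def2-SVP in the gas phase came out 0.1 kcal/mol too low, which counts as a hit.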